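`C=C[C:6]#[N+:3][O-:2].CO[C:8]#[CH:5]>>C=C[c:6]1[n:3][o:2][cH:5][c:8]1OC`

`CC(C)[C:6]#[N+:3][O-:2].CO[C:8]#[CH:5]>>CO[c:8]1[c:6](C(C)C)[n:3][o:2][cH:5]1`

Each of the two reactions drawn here, read from left to right, is a 1,3-dipolar cycloaddition of a nitrile oxide to an alkyne.

The vinyl member and the isopropyl member use the same alkyne, methoxyacetylene. In it, C8 carries the methoxy group, C5 carries a hydrogen, and the triple bond joins C8 to C5. The other partner in each reaction is a nitrile oxide: C6 is triple-bonded to N3, N3 carries a formal plus charge, and O2 sits on N3 with a formal minus charge. The same two new bonds form in both reactions, C6-C8 and O2-C5. As drawn, no bond breaks outright. C6-N3 and C8-C5 start as triple bonds and end as bonds of the new ring. The one group that changes sits on C6: a vinyl group in the vinyl member, an isopropyl group in the isopropyl member. That places it directly on an atom that gains a bond. The vinyl group's carbon-carbon double bond takes no part in the drawn change, and the isopropyl group is joined to C6 through its central carbon. Each product is an isoxazole, a ring of five atoms with oxygen and nitrogen side by side. The methoxy group stands on C8, the hydrogen on C5, and the vinyl or isopropyl group on C6.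

Two barriers that lie 1.0 kcal/mol or less apart count as too close to call; the kind of energy and the medium stay the same throughout: electronic energy, in the gas phase; a barrier means, for both members, the height above the separated molecules; each structure is the one optimised at B3LYP-D3(BJ)/def2-SVP, whatever the level of its energy.

At B3LYP-D3(BJ)/def2-SVP, the vinyl member has a barrier of 11.3 kcal/mol and the isopropyl member one of 9.8 kcal/mol; between the two lies a gap of 1.5 kcal/mol, the isopropyl member being the lower.

At B3LYP-D3(BJ)/def2-TZVP one finds a barrier of 14.4 kcal/mol for the vinyl member and of 13.1 kcal/mol for the isopropyl member; between the two lies a gap of 1.3 kcal/mol, the isopropyl member being the lower.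

The vinyl member's barrier moves by +3.1 kcal/mol from B3LYP-D3(BJ)/def2-SVP to B3LYP-D3(BJ)/def2-TZVP, the isopropyl member's by +3.3 kcal/mol: the gap (the isopropyl member's barrier less the vinyl member's) goes from -1.5 kcal/mol to -1.3 kcal/mol and so moves by 0.2 kcal/mol.

Across 101 counted pairs of 82 reactions in this class, the median size of a barrier's move is 2.5 kcal/mol, that of a gap's move 0.3 kcal/mol; 0.8 kcal/mol or less is the move of eight gaps in ten; the order that is called at B3LYP-D3(BJ)/def2-SVP, in 51 pairs, stands at B3LYP-D3(BJ)/def2-TZVP in 43, is turned round in none and is too close to call in 8; the count takes in this pair too.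

As for a further pair of this class, the gap at B3LYP-D3(BJ)/def2-SVP stands for the gap at B3LYP-D3(BJ)/def2-TZVP, give or take 0.8 kcal/mol in eight cases of ten; against a gap's 0.3 kcal/mol, a barrier's own median move is 2.5 kcal/mol: twice as much or more; what is counted is what the change of level does to a pair's gap, not the error of either level.

For this pair the gap's move is 0.2 kcal/mol: within the 0.8 kcal/mol that covers eight cases of ten; the order of the two holds, with the isopropyl member the lower at B3LYP-D3(BJ)/def2-SVP as at B3LYP-D3(BJ)/def2-TZVP.

How often such an estimate holds was counted on some computed cases of the class; for further cases it may hold less often.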